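The ethyl member: `CCc1cc[c:9](-[c:7]2[n:1][o:6][c:4](=O)[o:3]2)cc1>>CCc1cc[c:9]([N:1]=[C:7]=[O:3])cc1.O=[C:4]=[O:6]`. The difluoromethyl member: `O=[c:4]1[o:6][n:1][c:7](-[c:9]2ccc(C(F)F)cc2)[o:3]1>>O=[C:4]=[O:6].FC(F)c1cc[c:9]([N:1]=[C:7]=[O:3])cc1`. The two reactions shown share their class: either one, taken from left to right as drawn, is a loss of carbon dioxide from a dioxazolone to an isocyanate (the Lossen type).

The ethyl member and the difluoromethyl member share one framework on the left-hand side: a single molecule with a five-membered ring of C7, N1, O6, C4 and O3, a carbonyl oxygen on C4, and a benzene ring attached to C7 through C9. The right-hand side of each holds two molecules. One is the aryl isocyanate, in which C9 carries the chain of N1, C7 and O3. The other is carbon dioxide, in which C4 stands between O6 and the carbonyl oxygen of the left-hand side. The right-hand side has one new bond: C9-N1 forms. Three bonds of the left-hand side are gone: C9-C7 breaks, N1-O6 breaks and C4-O3 breaks. C7-O3 rises to a double bond, and O6-C4 rises to a double bond. The five-membered ring is therefore absent on the right-hand side.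

The one group that is changed is the substituent para to C9: an ethyl group in the ethyl member and a difluoromethyl group in the difluoromethyl member. On each side of each reaction it stands on the benzene carbon opposite C9, three ring bonds from that atom. It sits on none of the atoms whose bonds change and next to none of them.

A difference of 1.0 kcal/mol or less is too close to call; above that, the lower reaction energy is the more negative or less positive one; both reaction energies are defined alike: the difference between the separate, relaxed molecules of the two sides, with the left-hand side subtracted; at neither level is a structure relaxed again: reactants and products stand as optimised at B3LYP-D3(BJ)/def2-SVP; neither the kind of energy nor the medium changes: each number is an electronic reaction energy in the gas phase. The reaction energies at B3LYP/def2-SVP are -43.8 kcal/mol (the ethyl member) and -45.2 kcal/mol (the difluoromethyl member); the difference comes to 1.4 kcal/mol, and the lower value belongs to the difluoromethyl member. For the reaction energy at B3LYP-D3(BJ)/def2-SVP the calculation returns -40.3 kcal/mol for the ethyl member and -41.7 kcal/mol for the difluoromethyl member, so that the difluoromethyl member lies 1.4 kcal/mol lower. The difference, the difluoromethyl member's reaction energy less the ethyl member's, is itself a reaction energy: that of a formal exchange, the difluoromethyl member's reaction run forwards and the ethyl member's run backwards. On going from B3LYP/def2-SVP to B3LYP-D3(BJ)/def2-SVP the reaction energy of the ethyl member shifts by +3.5 kcal/mol, the one of the difluoromethyl member by +3.5 kcal/mol: the difference stays at -1.4 kcal/mol, the same to the tenth. In this class, where 269 pairs of 190 reactions are counted, a pair's difference changes by a median of 0.1 kcal/mol, against 3.5 kcal/mol for a reaction energy alone, both as sizes; in eight pairs out of ten the change is 0.3 kcal/mol or less; of 106 pairs with a lower member at B3LYP/def2-SVP, that member is still the lower at B3LYP-D3(BJ)/def2-SVP in 96, the other one in none, and the call is too close in 10; this pair is part of that count. For one more pair from the class, the difference at B3LYP/def2-SVP is kept as the estimate at B3LYP-D3(BJ)/def2-SVP, with 0.3 kcal/mol either way covering eight cases out of ten; in 96 of the 106 ranked pairs the lower member stays the same; the 0.1 kcal/mol of a difference compares with 3.5 kcal/mol for a reaction energy on its own: at least double; what is measured is the change of level, not the error of either level. The rule holds exactly here: the difference is the same to the tenth at both settings; the difluoromethyl member stays the lower member, at B3LYP/def2-SVP and at B3LYP-D3(BJ)/def2-SVP.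

How often such an estimate holds was counted on some computed cases of the class; for further cases it may hold less often.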